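`C[C:3]#[N+:2][O-:1].C1CC[C:8](=[S:6])C1`

We start with the ring of five atoms in which the bonds change: O1, N2 and C3 come from one partner, S6 and C8 from the other. Let us write the whole step on the board: `C[C:3]#[N+:2][O-:1].C1CC[C:8](=[S:6])C1>>C[C:3]1=[N:2][O:1][C:8]2(CCCC2)[S:6]1`. The step drawn here, read from left to right, is a 1,3-dipolar cycloaddition of a nitrile oxide to a thiocarbonyl group.

Now we read the two partners slowly. In `C[C:3]#[N+:2][O-:1]` a methyl group stands on C3, and C3 is triple-bonded to N2. N2 carries the formal positive charge and O1 the formal negative one, and O1 is a terminal atom. In `[S:6]=[C:8]1CCCC1` C8 is double-bonded to S6, S6 is terminal, and C8 belongs to a saturated carbon ring.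

The labels tell us who joins whom. Two bonds form, C3-S6 and O1-C8, so a new ring closes. S6-C8 drops to a single bond, and C3-N2 drops to a double bond. Going around the ring in `C[C:3]1=[N:2][O:1][C:8]2(CCCC2)[S:6]1`, we pass from C3 to N2, from N2 to O1, from O1 to C8, from C8 to S6, and from S6 back to C3. C8 now stands in both rings, bonded to O1 and S6 as well as its two ring carbons. C3 keeps its methyl group. The formal charges on N2 and O1 are gone as drawn.

Two conventions go in the corner of the board. For this discussion, here the level is B3LYP-D3(BJ)/def2-SVP in the gas phase, energies are told in electronic energy and a barrier is measured from the complex of the two partners, save where something else is named. Likewise, by bond order is meant the Wiberg bond order in the IAO basis, by charge the IAO charge.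

Let us put one finger on the pair C3 and S6 and another on the pair O1 and C8. In the calculation, at 1% of the stretch of the path in which the bonds change, the electronic energy at B3LYP-D3(BJ)/def2-SVP in the gas phase is 4.6 kcal/mol above the complex of the two partners, with C3-S6 at 2.80 Å (bond order 0.05), O1-C8 at 2.65 Å (0.06).

Where along this stretch does the transition state lie? Here the calculation places it plainly: 34% of the stretch of the path in which the bonds change lies before the transition state.

How high does that transition state stand? The calculation gives a 9.6 kcal/mol barrier above the complex of the two partners, in electronic energy at B3LYP-D3(BJ)/def2-SVP in the gas phase. Right beside it stands a 10.7 kcal/mol barrier above the complex of the two partners, in electronic energy at ωB97M-V/def2-TZVP//B3LYP-D3(BJ)/def2-SVP in the gas phase.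

How far have the two forming bonds come at that saddle point? By the computed bond orders, the two forming bonds have made 26% of their change in bond order at the transition state, on average: by that measure (under 40% early, over 60% late) it is early; where it lies on the way, in per cent of the stretch, is another measure.

As for the profile as a whole, the path has a single stage.

Back to our two pairs, C3 with S6 and O1 with C8, now on the product side of the saddle point. Here the computed path has this: at 76% of the stretch of the path in which the bonds change, the electronic energy at B3LYP-D3(BJ)/def2-SVP in the gas phase is 9.0 kcal/mol below the complex of the two partners, with C3-S6 at 1.99 Å (bond order 0.84), O1-C8 at 1.86 Å (0.65).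

The point at 76% of that stretch is not the path's end: its energy stands 20.5 kcal/mol above the minimum at the product end of the path. Overall, the step has a reaction energy of -29.5 kcal/mol between the minima at the two ends of the path, in electronic energy at B3LYP-D3(BJ)/def2-SVP in the gas phase. For steps of this kind the more reliable ωB97M-V/def2-TZVP puts the reaction energy about 10 kcal/mol lower than B3LYP-D3(BJ)/def2-SVP does, which would make it about -40 kcal/mol for this step.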